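`O=[N+]([O-])c1ccc(-c2c[c:7]3c(cc2F)[c:4]([C:1](=[O:3])[O-:10])[n:6][o:2]3)cc1`

Two bonds have to break in this step, C1-C4 and N6-O2, and the drawing shows none that has to form: `O=[N+]([O-])c1ccc(-c2c[c:7]3c(cc2F)[c:4]([C:1](=[O:3])[O-:10])[n:6][o:2]3)cc1>>[O:3]=[C:1]=[O:10].O=[N+]([O-])c1ccc(-c2c[c:7]([O-:2])c([C:4]#[N:6])cc2F)cc1`. As drawn, from left to right, this step is a Kemp decarboxylation, in which a 1,2-benzisoxazole-3-carboxylate loses carbon dioxide as the N-O bond breaks, drawn as one step.

Start with the reactant, `[O:3]=[C:1]([O-:10])[c:4]1[n:6][o:2][c:7]2cc(-c3ccc([N+](=O)[O-])cc3)c(F)cc12`. Its five-membered ring holds C4, N6, O2, C7 and one unlabelled carbon, and it is fused to a benzene ring. That benzene ring also bears a fluorine and a nitrophenyl group. C1 is the carboxylate carbon, attached to C4, with O3 and O10 on it; the formal negative charge stands on O10. N6 and O2 are neighbours in the ring, and O2 is also bonded to C7.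

On the right of the arrow, C1 leaves with O3 and O10 as carbon dioxide, `O=C=O`. In the other product, `[N:6]#[C:4]c1cc(F)c(-c2ccc([N+](=O)[O-])cc2)c[c:7]1[O-:2]`, C4 and N6 make up the cyano group, and O2 stands on C7 with the formal negative charge. C4 keeps N6 as its neighbour and O2 keeps C7, but the link between N6 and O2 is cut. The five-membered ring is gone and the benzene ring stays. The nitro group and the fluorine appear unchanged on both sides of the arrow, and so does the bond between the two aryl rings.

Two conventions serve for what comes next. Unless something else is named, barriers are counted from the minimum at the reactant end of the path and given in electronic energy, in a conductor-like polarizable continuum model of acetonitrile, at B3LYP-D3(BJ)/ma-def2-SVP (with p functions on hydrogen); the geometries were optimised in that medium too. Bond orders are Wiberg bond orders in the IAO basis.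

Follow the path from the reactant end, and watch C1, C4, N6 and O2. In the calculation, 26% into the stretch of the path in which the bonds change, the electronic energy at B3LYP-D3(BJ)/ma-def2-SVP (with p functions on hydrogen) in a conductor-like polarizable continuum model of acetonitrile stands at 13.9 kcal/mol above the minimum at the reactant end of the path; C1-C4 is 1.62 Å long (bond order 0.78), N6-O2 is 1.76 Å long (0.76).

Where does the transition state lie? On the computed path, the transition state comes at 56% of the stretch of the path in which the bonds change.

How high is the barrier? The calculation finds a 20.9 kcal/mol barrier at B3LYP-D3(BJ)/ma-def2-SVP (with p functions on hydrogen) in a conductor-like polarizable continuum model of acetonitrile, in electronic energy, above the minimum at the reactant end of the path. Beside it stands a 28.8 kcal/mol barrier at ωB97M-V/def2-TZVP//B3LYP-D3(BJ)/ma-def2-SVP (with p functions on hydrogen) in a conductor-like polarizable continuum model of acetonitrile, in electronic energy, above the minimum at the reactant end of the path.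

How far has the change in the two breaking bonds gone at the transition state? The two breaking bonds have made 56% of their change in bond order at the transition state, on average: by that measure (under 40% early, over 60% late) it is central; where it lies on the way, in per cent of the stretch, is another measure. Along the path the bonds change in one stage.

Beyond the transition state, look again at the two breaking bonds, C1-C4 and N6-O2. By the calculation, 75% into the stretch of the path in which the bonds change, the electronic energy at B3LYP-D3(BJ)/ma-def2-SVP (with p functions on hydrogen) in a conductor-like polarizable continuum model of acetonitrile stands at 16.5 kcal/mol above the minimum at the reactant end of the path; C1-C4 is 2.03 Å long (bond order 0.24), N6-O2 is 2.28 Å long (0.15). From the point at 75% of that stretch the energy has 39.8 kcal/mol yet to fall to the minimum at the product end of the path. The step has a -23.3 kcal/mol reaction energy at B3LYP-D3(BJ)/ma-def2-SVP (with p functions on hydrogen) in a conductor-like polarizable continuum model of acetonitrile, in electronic energy, between the minima at the two ends of the path.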